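Which bonds have to be made and which broken in `F[C:5]F.CN(C)C(=O)[C:3]1=[CH:1]CCC1>>CN(C)C(=O)[C@:3]12CCC[C@H:1]1[C:5]2(F)F`?

As drawn, from left to right, this step is an addition of a singlet carbene to an alkene (cyclopropanation).

Two bonds form, C5-C3 and C5-C1, and both end on the one carbon C5. No bond is drawn as broken: C3-C1, double on the left side, drops to a single bond on the right.

What are the molecules on the two sides? The left side holds two. One is difluorocarbene, in which C5 carries two fluorine atoms and has no further bond. The other is a cyclopentene, a five-membered carbon ring that contains the double bond C3-C1. The right side holds one molecule with a bicyclic skeleton: C3, C1 and C5 make a three-membered ring, which shares C3-C1 with the five-membered ring.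

What sits at the reacting atoms? C3 bears a dimethylamide group, attached through its carbonyl carbon, and a ring methylene group. C1 bears one hydrogen and the ring methylene group at the other end of the chain. In the product, C5 has four single bonds, to its two fluorines, C3 and C1, and C3 and C1 are stereocentres, each drawn with a defined configuration.

One set of geometries, optimised at B3LYP-D3(BJ)/def2-SVP, serves both levels; each reaction energy is taken between the separate, relaxed molecules of the two sides; the energies are electronic, in the gas phase. This step's reaction energy reads -57.4 kcal/mol at B3LYP-D3(BJ)/def2-SVP and -52.1 kcal/mol at ωB97M-V/def2-TZVP: the reaction energy shifts by +5.3 kcal/mol. For this class (153 counted steps), the median shift is +5.1 kcal/mol, with eight of ten between +3.3 kcal/mol and +5.7 kcal/mol; this step, one of those counted, lies inside that span. For a further step of this class, add 5.1 kcal/mol to the value at B3LYP-D3(BJ)/def2-SVP, and the result estimates that step's reaction energy at ωB97M-V/def2-TZVP, usually to within 1.8 kcal/mol (how far that span reaches from its median); it is the shift's spread that the margin measures: how near either level comes to the true value is another matter. Worked on this step, -57.4 kcal/mol plus 5.1 kcal/mol makes -52.3 kcal/mol, where ωB97M-V/def2-TZVP gives -52.1 kcal/mol; the two values lie 0.2 kcal/mol apart, inside the margin; without the median shift the two values lie 5.3 kcal/mol apart.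

How often such an estimate holds was counted on some computed cases of the class; for further cases it may hold less often.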